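The problem as it is set: take the step `C[CH:5](C)[CH2:6][C:4](N)=[C:7]=N>>[H]/N=[C:7](\[C:4](N)=[CH2:6])[CH:5](C)C`. How high is the barrier, and what is the reaction energy? The convention comes with it: unless something else is named, an energy here is an electronic energy at B3LYP-D3/TZVP in the gas phase, and a barrier is counted from the reactant as the data set optimised it on its own. The RGD1 data set gives the energies, at B3LYP-D3/TZVP; ours, on the set's geometries, are the bond orders and charges, at B3LYP-D3(BJ)/def2-SVP; the set assigned the saddle point to this reaction with a trained classifier, and it reports no path followed from it at a DFT level. The data set lists this step in the opposite direction: the side told here as the reactant is the one that it lists as the product, and the barrier told here is counted from the data set's own energies of the saddle point and of that side.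

I read the reactant. It is `C[CH:5](C)[CH2:6][C:4](N)=[C:7]=N`. C5 is the middle carbon of an isopropyl group and carries two methyl groups. It is bonded to the methylene carbon C6. C6 is bonded to C4, which carries the amino group. C4 is doubly bonded to C7, and C7 is doubly bonded to a nitrogen. That makes two cumulated double bonds at C7.

Now the product, `[H]/N=[C:7](\[C:4](N)=[CH2:6])[CH:5](C)C`. C5 sits on C7. C6 is a terminal methylene with a double bond to C4. C7 keeps its double bond to nitrogen, and its bond to C4 is drawn single.

I commit to the bond list. C5-C6 breaks. C5-C7 forms. C7-C4 drops to a single bond. C4-C6 rises to a double bond. The isopropyl group changes its place from one end of a three-carbon unit to the other. The reacting atoms C5, C6, C4 and C7 make a ring of four atoms at the transition state.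

What would I say about that ring without a computer? The forecaster reasoned that the migrating carbon has no heteroatom to steady a charge or a radical centre, so it should be partly bonded to both termini at once. It reasoned that such a shift would suffer from poor overlap, since the carbon should reach the one terminus while gripping the other. The forecaster thought the amino group on C4 would soften the cumulated double bond, and it thought C7 would take up the incoming alkyl group readily. With these helps counted in, the barrier was expected to be high all the same. Both partial bonds were expected to be long and roughly equal, with the forming one guessed a little longer than the breaking one.

Now the geometry of the ring. The saddle point shows C5-C6 at 2.38 Å and C5-C7 at 2.37 Å at the transition state. On the breaking bond: the forecast of 2.10 Å for C5-C6 is 0.28 Å shorter than the calculated value. On the forming bond: the forecast of 2.15 Å for C5-C7 is 0.22 Å shorter than the calculated value.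

How much bonding is there at such distances? I need a definition for that: bond orders are Wiberg bond orders in the IAO basis and charges are IAO charges, at B3LYP-D3(BJ)/def2-SVP on the data set's geometries. The migrating carbon has C5-C6 with a bond order of 0.41 at the transition state and C5-C7 with a bond order of 0.35. The backbone of three carbons shows C7-C4 with a bond order of 1.38 and C4-C6 with a bond order of 1.34. On how far each of the migrating carbon's two bonds has changed: C5-C6 has made 59% of its change in bond order, and C5-C7 has made 36% of its change in bond order. On the position: the saddle point is central.

Is charge piled up anywhere? The calculation gives a charge of -0.12 e on C5 at the transition state, a charge of 0.10 e on C7 and a charge of -0.28 e on C6.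

Next question: how high is the saddle point? The calculation gives a barrier in electronic energy at B3LYP-D3/TZVP in the gas phase (above the reactant as the data set optimised it on its own) that comes to 79.6 kcal/mol. On the barrier: the blind forecast of 40.0 kcal/mol for the barrier in electronic energy at B3LYP-D3/TZVP in the gas phase (above the reactant as the data set optimised it on its own) lies 39.6 kcal/mol under the calculated value.

Then the balance of the two sides. I lose a cumulated pair of double bonds, and I get a carbon-carbon double bond next to a carbon-nitrogen double bond. The calculation gives a -17.3 kcal/mol reaction energy in electronic energy at B3LYP-D3/TZVP in the gas phase (between the molecules of the two sides, each as the data set optimised it on its own). For the way back the calculation gives a reverse barrier in electronic energy at B3LYP-D3/TZVP in the gas phase (above the product as the data set optimised it on its own) that comes to 96.9 kcal/mol.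

I have both answers that were asked for.

In short: a barrier of 79.6 kcal/mol in electronic energy at B3LYP-D3/TZVP in the gas phase (above the reactant as the data set optimised it on its own); a reaction energy of -17.3 kcal/mol in electronic energy at B3LYP-D3/TZVP in the gas phase (between the molecules of the two sides, each as the data set optimised it on its own).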